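`C[c:4]1oc(=O)[cH:6][cH:7][cH:9]1.CO[C:1]#[CH:8]>>CO[C:1]1=[CH:8][C@H:6]2C(=O)O[C@:4]1(C)[CH:9]=[CH:7]2`

`C[c:4]1oc(=O)[cH:6][cH:7][cH:9]1.OC[C:1]#[CH:8]>>C[C@@:4]12OC(=O)[C@@H:6]([CH:7]=[CH:9]1)[CH:8]=[C:1]2CO`

The two reactions shown share their class: either one, taken from left to right as drawn, is a Diels-Alder reaction of a 2-pyrone with an alkyne.

The single change between the two structures is the group on C1 of the alkyne: a methoxy group in the methoxy member, a hydroxymethyl group in the hydroxymethyl member. On the left-hand side of each reaction stand two molecules: the pyrone, with a methyl group on C4, and the terminal alkyne, whose C1 and C8 are joined by a triple bond and whose C8 carries a hydrogen. On the right-hand side stands one bicyclic molecule. Two bonds form, C6-C8 and C4-C1, and no bond of either left-hand side is broken. C7-C9 rises to a double bond, C6-C7 and C9-C4 each drop to a single bond, and C8-C1, triple on the left, is double on the right. Three bridges of two atoms each join C4 and C6 on the right: C1 with C8, C9 with C7, and the ring oxygen with the carbonyl carbon. The changed group stands on C1 on both sides, so it sits directly on an atom whose bonds change. In the methoxy member its oxygen is the atom bonded to C1; in the hydroxymethyl member its methylene carbon is, and the hydroxyl oxygen lies one atom beyond it. On the right-hand side C1 carries the new bond to C4 and the double bond to C8.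

Lower means further towards the negative; at 1.0 kcal/mol or less apart, two reaction energies are too close to call; one definition serves both members: right-hand side less left-hand side, taken between the separate, relaxed molecules of the two sides; only the medium changes; the reaction energies stay electronic and at B3LYP-D3(BJ)/def2-SVP; structures are not part of the comparison: reactants and products are the gas-phase ones in both media.

In the gas phase, -44.7 kcal/mol is computed as the reaction energy of the methoxy member, -37.4 kcal/mol as that of the hydroxymethyl member, so that the methoxy member lies 7.3 kcal/mol lower.

The methoxy member has a reaction energy of -43.3 kcal/mol in a conductor-like polarizable continuum model of toluene, the hydroxymethyl member one of -35.9 kcal/mol: the methoxy member is lower in reaction energy by 7.4 kcal/mol.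

The difference, the hydroxymethyl member's reaction energy less the methoxy member's, is what a formal exchange would cost or give: the hydroxymethyl member's reaction forwards together with the methoxy member's backwards.

From the gas phase to the conductor-like model of toluene, +1.4 kcal/mol is the shift of the methoxy member's reaction energy and +1.5 kcal/mol that of the hydroxymethyl member's; that takes the difference from +7.3 kcal/mol to +7.4 kcal/mol: a change of 0.1 kcal/mol.

The count for this class covers 533 pairs built from 315 reactions: a pair's difference changes by a median of 0.3 kcal/mol, against 1.1 kcal/mol for a reaction energy alone, both as sizes; in eight pairs out of ten the change is 0.5 kcal/mol or less; of 414 pairs with a lower member in the gas phase, that member is still the lower in the conductor-like model of toluene in 395, the other one in none, and the call is too close in 19; this pair was itself counted.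

If a further pair from the class is to be judged, the difference in the gas phase is kept as the estimate in the conductor-like model of toluene, with 0.5 kcal/mol either way covering eight cases out of ten; of the 414 ranked pairs the ranking survives in 395; the 0.3 kcal/mol of a difference compares with 1.1 kcal/mol for a reaction energy on its own: at least double; the 0.5 kcal/mol reflects how the differences scatter, not how accurate the continuum model is.

This pair's own difference changes by 0.1 kcal/mol between the two settings, within the rule's 0.5 kcal/mol; the methoxy member stays the lower member, in the gas phase and in the conductor-like model of toluene.

How often such an estimate holds was counted on some computed cases of the class; for further cases it may hold less often.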